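Notes to self on the cycloaddition `Fc1ccccc1[C:8]#[N+:4][O-:9].C[C:2]1=[CH:6]C1>>C[C@:2]12C[C@H:6]1[O:9][N:4]=[C:8]2c1ccccc1F`.

Bonds to be made: C8-C2 forms and O9-C6 forms. No bond of the starting structures is broken outright. Inside the three-atom unit of `Fc1ccccc1[C:8]#[N+:4][O-:9]`, C8 is drawn with a triple bond to N4, and N4 carries the formal positive charge next to the negative O9. In the product `C[C@:2]12C[C@H:6]1[O:9][N:4]=[C:8]2c1ccccc1F` the link between C8 and N4 is drawn as a double bond. In `C[C:2]1=[CH:6]C1` the double bond joins C2, which bears the methyl group, and C6, which bears a hydrogen; C2-C6 drops to a single bond. The cyclopropene ring stays a three-membered ring throughout, so the product has a new five-membered ring fused onto it along the bond between C2 and C6. C8 keeps its fluorophenyl group, and that carbon ends up next to the methyl-bearing C2, while O9 ends up on C6.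

The reacting atoms C8, N4, O9, C6 and C2 form a ring of five atoms at the transition state.

Questions to carry along the path. Where does the transition state lie in the stretch in which the bonds change? How high is the barrier? How far apart are the two pairs of atoms at the reactant end, and what do the two new bonds look like at the product end? Does the path have any stop on the way?

Two conventions, so I do not mix things up when rereading. For anything that describes bonding, the bond orders are of Wiberg's kind, in the IAO basis. For energies, barriers are counted from the complex of the two partners; unless something else is named they are given in electronic energy, in the gas phase, at B3LYP-D3(BJ)/def2-SVP.

Start at the reactant end and look at the two gaps that have to close, carbon to carbon and oxygen to carbon. 4% into the stretch of the path in which the bonds change, the electronic energy at B3LYP-D3(BJ)/def2-SVP in the gas phase stands at 9.6 kcal/mol above the complex of the two partners; C8-C2 is 2.56 Å long (bond order 0.07), O9-C6 is 2.53 Å long (0.07).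

Next thing to find is the top of the profile. In the calculation, the transition state comes at 25% of the stretch of the path in which the bonds change, and judged by how far the bond changes have come, the transition state is early. The climb comes out as a barrier of 13.3 kcal/mol in electronic energy above the complex of the two partners at B3LYP-D3(BJ)/def2-SVP in the gas phase. A single-point energy on the same geometries gives a barrier of 15.7 kcal/mol in electronic energy above the complex of the two partners at ωB97M-V/def2-TZVP//B3LYP-D3(BJ)/def2-SVP in the gas phase.

On the question of a stop on the way, the path has a single stage.

How far along does each new bond reach its midpoint? For the carbon-carbon contact, C8-C2 is half changed at 43% of the stretch of the path in which the bonds change. For the oxygen-carbon contact, O9-C6 is half changed at 51% of that stretch.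

Now go to the product end and check the same two distances again, along with the energy relative to where the path started. 96% into the stretch of the path in which the bonds change, the electronic energy at B3LYP-D3(BJ)/def2-SVP in the gas phase stands at 46.5 kcal/mol below the complex of the two partners; C8-C2 is 1.56 Å long (bond order 0.96), O9-C6 is 1.59 Å long (0.87).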